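`Br[C:9]([CH:3]=[CH2:2])=[CH2:6].COC(=O)[C:8](SC)=[CH2:7]`

One position changes in this series: C8, the alkene carbon that also bears the ester group, and the groups tried on it are methylthio, fluoro, bromo and chloro. Before any number is worth asking for, a sceptic wants the reaction itself in view. For the methylthio member it is drawn as `Br[C:9]([CH:3]=[CH2:2])=[CH2:6].COC(=O)[C:8](SC)=[CH2:7]>>COC(=O)[C@@:8]1(SC)[CH2:6][C:9](Br)=[CH:3][CH2:2][CH2:7]1`.

Here the diene `[CH2:2]=[CH:3][C:9](=[CH2:6])Br` meets the dienophile `[CH2:7]=[C:8](SC)C(=O)OC`. The diene is the same in all four members: a chain of four carbons, C2, C3, C9 and C6, with a bromine on C9. The dienophile has its double bond between C7 and C8, with C7 as the methylene end. What has to happen can be read off the drawing. Two bonds form, C2-C7 and C6-C8, and the reacting atoms make a ring of six atoms at the transition state. C3-C9 rises to a double bond. C2-C3 drops to a single bond, C9-C6 drops to a single bond, and C7-C8 drops to a single bond. In the drawn product, the bromine still stands on C9, and C8 now holds four groups: the ester group, the group that varies, C6 and C7.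

The other three dienophiles are `[CH2:7]=[C:8](F)C(=O)OC` in the fluoro member, `[CH2:7]=[C:8](Br)C(=O)OC` in the bromo member and `[CH2:7]=[C:8](Cl)C(=O)OC` in the chloro member. Each meets the same diene through the same reacting atoms. The variation therefore sits directly on a reacting atom, on C8 itself, and C7 is its neighbour across the double bond. As drawn, the members fall into two sets. In the fluoro, chloro and bromo members, a single halogen atom stands on C8. In the methylthio member, C8 holds a sulfur atom, and that sulfur carries a methyl group in turn.

Three things have to be known now. How high is the barrier in each member? Does the split into two sets show up in those heights? And which quantity at the transition state changes from member to member along with the barrier?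

Heights need a convention before they mean anything: energies are given in electronic energy at ωB97M-V/def2-TZVP//B3LYP-D3(BJ)/def2-SVP in the gas phase, unless something else is named, and a barrier is counted from the separated molecules. The members are compared by their exo transition states, and the endo ones are left out. Start with two of the groups, methylthio and fluoro. In the calculation, the barrier in electronic energy above the separated molecules at ωB97M-V/def2-TZVP//B3LYP-D3(BJ)/def2-SVP in the gas phase for the fluoro member, 19.2 kcal/mol, is higher than that for the methylthio member, 15.2 kcal/mol. That leaves the bromo and chloro members. For this pair, the barrier in electronic energy above the separated molecules at ωB97M-V/def2-TZVP//B3LYP-D3(BJ)/def2-SVP in the gas phase for the bromo member, 17.9 kcal/mol, and that for the chloro member, 18.2 kcal/mol, are about the same. The series spans a range of 4.0 kcal/mol between the lowest and the highest value of the barrier in electronic energy above the separated molecules at ωB97M-V/def2-TZVP//B3LYP-D3(BJ)/def2-SVP in the gas phase in the series.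

A barrier is one number per member. What travels with it has to be tested, one quantity at a time. The whole reaction comes up for testing here, from the separated molecules to the ring. Does the reaction energy change along with the barrier? In rising order of the reaction energy in electronic energy between the separate, relaxed molecules of the two sides at ωB97M-V/def2-TZVP//B3LYP-D3(BJ)/def2-SVP in the gas phase: the bromo member, -51.5 kcal/mol; the chloro member, -50.0 kcal/mol, and the fluoro member, -50.0 kcal/mol, and the methylthio member, -49.9 kcal/mol, about the same.

The next questions concern the transition state itself, and they need their terms defined: charges are IAO charges and bond orders are Wiberg bond orders in the IAO basis, at B3LYP-D3(BJ)/def2-SVP. Where on the path does that saddle point lie? The transition state is early in all four members. That statement covers all four members at once, and a sceptic asks for each new bond separately. How much of its change in bond order has C6-C8 made? In rising order of the share of its change in bond order that C6-C8 has made at the transition state: the methylthio member, 12%; the bromo member, 25%, and the chloro member, 25%, and the fluoro member, 26%, about the same. And how long is that same contact in the optimised structures? In rising order of the length of C6-C8 at the transition state: the fluoro member, 2.42 Å; the chloro member, 2.49 Å, and the bromo member, 2.50 Å, about the same; the methylthio member, 2.99 Å. Does the C6-C8 distance go along with the barrier? Among the four members, in every pair that differs in both, the lower barrier in electronic energy above the separated molecules at ωB97M-V/def2-TZVP//B3LYP-D3(BJ)/def2-SVP in the gas phase goes with the longer C6-C8 distance at the transition state.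

Now to the other new bond, C2-C7. The same question about bond order applies to it, member by member. C2-C7 has covered 50% of the way to its product bond order at the transition state of the methylthio member, and C2-C7 has covered 45% of the way to its product bond order at the transition state of the bromo member. C2-C7 has covered 45% of the way to its product bond order at the transition state of the chloro member, and C2-C7 has covered 41% of the way to its product bond order at the transition state of the fluoro member. Which of the two new bonds has come further within a single member? At the transition state of the methylthio member, C2-C7 is further along than C6-C8. C2-C7 is further along than C6-C8 at the transition state of the bromo member, and at the transition state of the chloro member, C2-C7 is further along than C6-C8.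

What remains is the charge on the reacting carbons, compared across the members atom by atom. Start at the methylene end of the dienophile. In rising order of the charge on C7 at the transition state: the fluoro member, -0.29 e; the bromo member, -0.25 e, and the chloro member, -0.25 e, and the methylthio member, -0.24 e, about the same. The diene carbon that meets the varied position is C6. In rising order of the charge on C6 at the transition state: the methylthio member, -0.32 e; the fluoro member, -0.28 e, and the chloro member, -0.27 e, and the bromo member, -0.26 e, about the same. The atom that bears the group comes next. In rising order of the charge on C8 at the transition state: the methylthio member, -0.19 e; the bromo member, -0.12 e; the chloro member, -0.07 e; the fluoro member, 0.24 e. Does the charge on C8 at the transition state go along with the barrier? Among the four members, in every pair that differs in both, the lower barrier in electronic energy above the separated molecules at ωB97M-V/def2-TZVP//B3LYP-D3(BJ)/def2-SVP in the gas phase goes with the more negative charge on C8 at the transition state.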